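`C[SiH2:3][C:2](C1CCC1)=[O:4]`

A: Start with C2, the carbonyl carbon. It carries O4 by a double bond, the silicon Si3 and a ring. That ring has four carbons. Si3 bears a methyl group and two hydrogens besides its bond to C2.

B: Draw the step for me.

A: Drawn out with labels, it is `C[SiH2:3][C:2](C1CCC1)=[O:4]>>C[SiH2:3][O:4][C:2]C1CCC1`.

B: Which bonds change?

A: Si3-O4 forms and Si3-C2 breaks. C2-O4 drops to a single bond. On the product side, C2 is bonded to O4 and the ring alone, and Si3 sits on O4. The methyl group and the two hydrogens stay on Si3, and the ring keeps all its bonds as drawn.

A: The step drawn here, read from left to right, is a 1,2-shift of silicon from carbon to oxygen in an acylsilane.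

B: Then I have three questions. How high is the saddle point between these two ends? From where is that height counted? And how much of the number hangs on the level of theory?

A: Take the height in one agreed frame: here the level is ωB97M-V/def2-TZVP//B3LYP-D3(BJ)/def2-SVP in the gas phase, energies are told in electronic energy and a barrier is measured from the reactant at its lowest located minimum, save where something else is named. For this silicon shift the calculation gives a barrier that comes to 30.3 kcal/mol above the reactant at its lowest located minimum, in electronic energy at ωB97M-V/def2-TZVP//B3LYP-D3(BJ)/def2-SVP in the gas phase.

B: The reactant is a single molecule. What does the count give from the minimum at the reactant end of the path?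

A: Counted from there, the step has a barrier that comes to 30.3 kcal/mol above the minimum at the reactant end of the path, in electronic energy at ωB97M-V/def2-TZVP//B3LYP-D3(BJ)/def2-SVP in the gas phase.

B: Now the level. What happens to the barrier on the same structures?

A: Keeping the structures of the saddle point and of the minima on both sides as B3LYP-D3(BJ)/def2-SVP gave them, the barrier in electronic energy above the reactant at its lowest located minimum in the gas phase is 37.5 kcal/mol at B3LYP-D3(BJ)/def2-SVP, 33.9 kcal/mol at B3LYP/6-31G(d), 34.8 kcal/mol at M06-2X/6-311+G(d,p), 33.5 kcal/mol at ωB97X-D/def2-TZVP and 30.3 kcal/mol at ωB97M-V/def2-TZVP.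

B: Take the shifts one at a time, each against the level that produced the geometries.

A: Set against B3LYP-D3(BJ)/def2-SVP, B3LYP/6-31G(d)//B3LYP-D3(BJ)/def2-SVP lowers the barrier, counted from the reactant at its lowest located minimum, by 3.6 kcal/mol; both barriers are in electronic energy in the gas phase.

B: And the other two?

A: Set against B3LYP-D3(BJ)/def2-SVP, M06-2X/6-311+G(d,p)//B3LYP-D3(BJ)/def2-SVP lowers the barrier, counted from the reactant at its lowest located minimum, by 2.7 kcal/mol; both barriers are in electronic energy in the gas phase. Beside that shift stands the next one: set against B3LYP-D3(BJ)/def2-SVP, ωB97X-D/def2-TZVP//B3LYP-D3(BJ)/def2-SVP lowers the barrier, counted from the reactant at its lowest located minimum, by 4.0 kcal/mol; both barriers are in electronic energy in the gas phase.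

B: Where does the step lead, once silicon sits on O4?

A: The step has a reaction energy that comes to 34.3 kcal/mol between the minima at the two ends of the path, in electronic energy at B3LYP-D3(BJ)/def2-SVP in the gas phase. The step also has a reaction energy that comes to 27.6 kcal/mol between the minima at the two ends of the path, in electronic energy at ωB97M-V/def2-TZVP//B3LYP-D3(BJ)/def2-SVP in the gas phase.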